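Let us start with what our forecaster had in hand: the structures, the bonds that change, the level and the medium. It had no number from the calculation, and you should picture it working with a pencil and nothing else. Here is the reaction it looked at: `FC(F)(F)[C:4]#[N+:2][S-:9].C[C:8]1=[CH:7]CCCC1=O>>C[C@@:8]12C(=O)CCC[C@@H:7]1[C:4](C(F)(F)F)=[N:2][S:9]2`. As drawn, from left to right, this step is a 1,3-dipolar cycloaddition of a nitrile sulfide to an alkene. Partner A is `FC(F)(F)[C:4]#[N+:2][S-:9]`, which bears N2, C4 and S9, and partner B is `C[C:8]1=[CH:7]CCCC1=O`, which bears C7 and C8.

Now read the drawing with me. In partner A the trifluoromethyl group stands on C4, and S9 is the far end of the chain through N2. Partner B is a six-membered ring with a carbonyl group. Its double bond joins C7 to C8, and C8 carries the methyl group and sits next to the carbonyl carbon. Two bonds form, C4-C7 and S9-C8.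

What would someone make of this with no computer at hand? The forecaster reasoned that the trifluoromethyl group would make C4 electrophilic. It reasoned that the methyl group on C8 would push density toward C7. It expected C4-C7 to be the shorter of the two contacts at the transition state. The forecaster argued that S9-C8 should stay long because sulfur bonds would be intrinsically long and C8 would be turning into a quaternary centre. The forecaster pictured the nitrile sulfide as a fragile, high-energy dipole with a small frontier gap. Such a dipole should add readily. A mediocre electronic match and the new quaternary centre should add to the barrier. The forecaster concluded that the transition state would be early.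

So how high is the barrier? What follows is electronic energy at ωB97M-V/def2-TZVP on geometries from B3LYP-D3(BJ)/def2-SVP in the gas phase wherever nothing else is named, with each barrier counted from the separated molecules. Keeping the structures of the saddle point and of the minima on both sides as B3LYP-D3(BJ)/def2-SVP gave them, the barrier in electronic energy above the separated molecules in the gas phase is 9.7 kcal/mol at B3LYP/6-31G(d), 5.4 kcal/mol at M06-2X/def2-TZVP, 2.4 kcal/mol at ωB97X-D/def2-SVP and 4.2 kcal/mol at ωB97M-V/def2-TZVP. The blind forecast of 12.5 kcal/mol for the barrier in electronic energy above the separated molecules at ωB97M-V/def2-TZVP//B3LYP-D3(BJ)/def2-SVP in the gas phase lies 8.3 kcal/mol over the calculated value. Over the whole step, the calculation has a reaction energy of -57.3 kcal/mol in electronic energy between the separate, relaxed molecules of the two sides at ωB97M-V/def2-TZVP//B3LYP-D3(BJ)/def2-SVP in the gas phase.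

Next, the geometry, and you need the end points for that. The finished ring has a C4-C7 distance of 1.52 Å at the product end of the path and an S9-C8 distance of 1.89 Å. Take the carbon-carbon contact now. The saddle point has a C4-C7 distance of 2.24 Å at the transition state. The forecast of 2.20 Å for C4-C7 is 0.04 Å shorter than the calculated value and counts as a hit. Then the sulfur end of the dipole. At the saddle point you find an S9-C8 distance of 3.00 Å. The forecast of 2.60 Å for S9-C8 is 0.40 Å shorter than the calculated value.

What kind of motion crosses the saddle? The structure carries a single imaginary frequency of 281i cm-1, and the path runs in one stage. C4-C7 makes up 79% of the stretching of the two forming bonds in the imaginary mode, and S9-C8 makes up 21% of the stretching of the two forming bonds in the imaginary mode.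

What does it cost to bring the two molecules into that shape? The electronic distortion energy of partner A at B3LYP-D3(BJ)/def2-SVP in the gas phase, 10.8 kcal/mol, is larger than that of partner B, 4.6 kcal/mol. Set beside those costs, the calculation has an electronic interaction energy of -17.3 kcal/mol between the two distorted partners at the transition state at B3LYP-D3(BJ)/def2-SVP in the gas phase.

One more question remains: how far have the bonds come? The bond orders are of Wiberg's kind, in the IAO basis and the charges are IAO charges, at B3LYP-D3(BJ)/def2-SVP. The forming bonds show C4-C7 with a bond order of 0.26 at the transition state and S9-C8 with a bond order of 0.15. Alongside them stand C4-N2 with a bond order of 2.14 and C7-C8 with a bond order of 1.56. As for charge on the partners, the saddle point has a net charge of -0.02 e on partner A at the transition state and a net charge of 0.02 e on partner B at the transition state. C4-C7 has covered 27% of the way to its product bond order at the transition state, and S9-C8 has covered 16% of the way to its product bond order. On average the two forming bonds stand at 21% of their change in bond order. The blind forecast that the transition state would be early holds: the saddle point is early.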